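In `CS[C:8]([O:1][CH2:2][C:3](C=O)=[CH2:7])=[S:4]>>CS[C:8](=[O:1])[S:4][CH2:7][C:3](C=O)=[CH2:2]` the bond to make is S4-C7 and the bond to break is O1-C2. The step drawn here, read from left to right, is a [3,3] rearrangement of an O-allylic thiono compound to the S-allylic thiolo compound, drawn as one step. The reactant is a methyl xanthate: C8 carries a methylthio group, a double bond to S4 and a single bond to O1. O1 holds an allyl chain through its methylene carbon C2, and C2 is joined to C3, which carries an aldehyde group and a double bond to the terminal methylene carbon C7. The product is a dithiocarbonate: C8 carries a double bond to O1 and single bonds to S4 and to the sulfur of the methylthio group, and S4 holds the chain through C7. At the carbon of the xanthate, C8-O1 rises to a double bond and S4-C8 drops to a single bond. In the chain, C2-C3 rises to a double bond and C3-C7 drops to a single bond. C2 is the terminal methylene carbon of the product, and C7 is its methylene carbon bound to S4. Every structure stays as optimised in the gas phase; a solvent model changes the energy alone; the level is B3LYP-D3(BJ)/def2-SVP throughout, and the kind of energy is electronic; as its zero a barrier has the reactant at its lowest located minimum. For this step the calculation gives a barrier of 21.1 kcal/mol in the gas phase and of 21.2 kcal/mol in a conductor-like polarizable continuum model of toluene: a change of +0.1 kcal/mol. Looking at all 367 counted steps of this class, the shift of the barrier has -0.9 kcal/mol as its median and -1.3 kcal/mol to -0.3 kcal/mol as the span of eight in ten; this step, itself counted, lies above that span. Should a further step of the class come up, to get the barrier in the conductor-like model of toluene, take 0.9 kcal/mol off the one in the gas phase, the margin being 0.6 kcal/mol (so far does the span reach from its median); the margin takes up the spread of the shift: how near a continuum model comes to a real solvent is another matter; at 0.6 kcal/mol the margin is over half of the median's 0.9 kcal/mol: the rule says which way the barrier shifts rather than how far. On the present step 21.1 kcal/mol less 0.9 kcal/mol comes out at 20.2 kcal/mol, and the calculation in the conductor-like model of toluene has 21.2 kcal/mol; the gap, 1.0 kcal/mol, lies outside the margin; the barrier in the gas phase, left as it is, lies 0.1 kcal/mol from the value computed in the conductor-like model of toluene: nearer than the rule's estimate.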